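Student: Where along the path does the shared bond of this little bicycle give way, and how high is the climb?

Start with what the drawing shows. The reactant is `N[C:9]12N[C:2]1(O)[CH:3]=[N:7]2`. C9 and C2 are bonded to each other, and both are also bonded to a ring nitrogen that carries a hydrogen, so these three atoms make a three-membered ring. C9, C2, C3 and N7 make a four-membered ring that shares the same bond between C2 and C9. C9 bears an amino group, C2 bears a hydroxyl group, and C3 carries one hydrogen. The product is `N[c:9]1[nH][c:2](O)[cH:3][n:7]1`, a single five-membered ring with the same two groups on the same carbons. To get there, C2-C9 breaks. No atom leaves and none arrives.

What would one say from the structures alone? The forecaster reasoned that the product lies well below the reactant in energy. It reasoned that the transition state should therefore look like the reactant, and so it guessed an early one. The forecaster thought that a single bond cleavage with its accompanying electronic reorganization would hide no intermediate and no second event. On the height of the climb, the forecaster argued that the lone pairs of the ring nitrogen, the amino group and the hydroxyl group should ease the cleavage, and that the barrier should come out below that of related hydrocarbon bicycles.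

Now walk the path from the reactant end. Two conventions are needed for that: the level is B3LYP-D3(BJ)/def2-SVP in the gas phase and the energies are given in electronic energy, unless something else is named; a barrier is counted from the minimum at the reactant end of the path; and the bond orders are of Wiberg's kind, in the IAO basis.

Look at the shared bond near the start of the stretch. The calculation gives the following there: 4% into the stretch of the path in which the bonds change, the electronic energy at B3LYP-D3(BJ)/def2-SVP in the gas phase stands at 4.0 kcal/mol above the minimum at the reactant end of the path; C2-C9 is 1.54 Å long (bond order 0.86).

Where does the top of the path lie? According to the calculation, the transition state comes at 64% of the stretch of the path in which the bonds change. The climb to it comes out as a barrier of 11.4 kcal/mol in electronic energy above the minimum at the reactant end of the path at B3LYP-D3(BJ)/def2-SVP in the gas phase. On the same geometries, the second method gives a barrier of 14.1 kcal/mol in electronic energy above the minimum at the reactant end of the path at ωB97M-V/def2-TZVP//B3LYP-D3(BJ)/def2-SVP in the gas phase.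

Next, look at the same bond beyond the top, on the product side. In the calculation, 73% into the stretch of the path in which the bonds change, the electronic energy at B3LYP-D3(BJ)/def2-SVP in the gas phase stands at 10.8 kcal/mol above the minimum at the reactant end of the path; C2-C9 is 1.78 Å long (bond order 0.39).

That leaves the three guesses. On the height: the blind forecast of 15.0 kcal/mol for the barrier in electronic energy above the minimum at the reactant end of the path at B3LYP-D3(BJ)/def2-SVP in the gas phase came out 3.6 kcal/mol too high. On the place of the top: the blind forecast that the transition state would be early does not hold: judged by how far the bond changes have come, the transition state is central. On the course of the path: the forecast that the path would run in one stage holds: the path runs in one stage.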